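What path leads from the two reactants to the two products in `CC(=O)OC[CH:6]=[C:7](C)C.C[C:2](=[O:5])[O:10][OH:3]>>CC(=O)OC[C@H:6]1[C:7](C)(C)[O:3]1.C[C:2]([OH:5])=[O:10]`? The alkene `CC(=O)OC[CH:6]=[C:7](C)C` carries two methyl groups on C7. C6 carries a hydrogen and a methylene group, and that methylene group bears the oxygen of the ester group. In the peracid `C[C:2](=[O:5])[O:10][OH:3]`, O3 carries H3 and is bonded to O10, and O10 sits on C2. C2 also carries the carbonyl oxygen O5 and a methyl group. On the product side, O3 is joined to both C6 and C7 in `CC(=O)OC[C@@H:6]1[O:3][C:7]1(C)C`, and the former H3 sits on O5 in `CC(=O)O`.

The step drawn here, read from left to right, is an epoxidation of an alkene by a peracid (the Prilezhaev reaction).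

Three bonds form, C6-O3, C7-O3 and H3-O5, and two break, O3-H3 and O3-O10. C6-C7 drops to a single bond, O10-C2 rises to a double bond and C2-O5 drops to a single bond.

The forecaster expected one cyclic transition state and no intermediate, so the path would run in one stage. The forecaster reasoned that the electron-rich alkene would keep the barrier down, and it thought that the pull of the ester group would push the barrier up. The forecaster reasoned that O3-O10 would change earlier than H3-O5 because H3 should still sit close to O3 at the saddle point. The forecaster judged that the new carbon-oxygen bonds would still be long at that point and that the oxygen-oxygen cleavage would be partial, and it concluded that the transition state would be central.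

For the calculation, unless the sentence names something else, read every energy as electronic energy at B3LYP-D3(BJ)/def2-SVP in the gas phase and every barrier as measured from the complex of the two partners. By bond order is meant the Wiberg bond order in the IAO basis, by charge the IAO charge. On the shape of the path, the blind forecast that the path would run in one stage holds: the path runs in one stage.

Now follow the bonds at O3 along the path: the point at 26% of the stretch of the path in which the bonds change has an electronic energy at B3LYP-D3(BJ)/def2-SVP in the gas phase of 15.9 kcal/mol above the complex of the two partners, with 2.22 Å for C6-O3 (bond order 0.19), 2.22 Å for C7-O3 (0.16), 1.66 Å for H3-O5 (0.13), 1.00 Å for O3-H3 (0.73), 1.72 Å for O3-O10 (0.66).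

Where does the transition state lie? The transition state lies at 37% of the stretch of the path in which the bonds change. The blind forecast that the transition state would be central does not hold: at the transition state the several forming and breaking bonds stand, on average, at 26% of their change in bond order; under 40% counts as early and over 60% as late, so it is early; the per cent of the stretch measures something else, the place on the way.

For the height of this saddle point, the calculation gives a barrier of 25.9 kcal/mol above the complex of the two partners, in electronic energy at ωB97M-V/def2-TZVP//B3LYP-D3(BJ)/def2-SVP in the gas phase. The path itself has a barrier of 16.9 kcal/mol above the complex of the two partners, in electronic energy at B3LYP-D3(BJ)/def2-SVP in the gas phase. The blind forecast of 15.0 kcal/mol for the barrier in electronic energy above the complex of the two partners at B3LYP-D3(BJ)/def2-SVP in the gas phase was 1.9 kcal/mol too low, which counts as a hit.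

Which of O3-O10 and H3-O5 changes sooner? O3-O10 reaches half of its change at 41% of the stretch of the path in which the bonds change, and H3-O5 reaches half of its change at 82% of that stretch. The blind forecast that O3-O10 would change before H3-O5 along the path holds: along the path O3-O10 changes before H3-O5. O3-O10 is further along than H3-O5 at the transition state.

For the bonds from the alkene carbons to O3, C6-O3 reaches half of its change at 53% of the stretch of the path in which the bonds change, and C7-O3 reaches half of its change at 60% of that stretch. As for H3, along the path H3-O5 and O3-H3 change together.

Then come the bonds at H3 and O3: the point at 98% of the stretch of the path in which the bonds change has an electronic energy at B3LYP-D3(BJ)/def2-SVP in the gas phase of 32.0 kcal/mol below the complex of the two partners, with 1.55 Å for C6-O3 (bond order 0.88), 1.62 Å for C7-O3 (0.78), 1.02 Å for H3-O5 (0.69), 1.59 Å for O3-H3 (0.17), 2.34 Å for O3-O10 (0.02).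

The path goes on beyond the point at 98% of that stretch: the energy there is still 23.4 kcal/mol above the minimum at the product end of the path. The step has a reaction energy that comes to -55.4 kcal/mol between the minima at the two ends of the path, in electronic energy at B3LYP-D3(BJ)/def2-SVP in the gas phase.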